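Look at what sits on the reacting atoms of `CS(=O)(=O)[N:7]=[N+:8]=[N-:4]` and `CS(=O)(=O)[C:9](C)=[CH2:3]`. N7 carries a methylsulfonyl group, N8 sits in the middle of the nitrogen chain, and N4 at the other end carries nothing at all. On the other molecule, C9 bears a methyl group and a second methylsulfonyl group, while C3 is a bare methylene end, joined to C9 by the double bond.

What can these two do with each other? You can join the ends of the nitrogen chain to the two alkene carbons in two ways, and each way closes a ring of five atoms. In the substituted carbon at substituted nitrogen path, N7-C9 forms and N4-C3 forms, which you can follow atom by atom in `CS(=O)(=O)[N:7]=[N+:8]=[N-:4].CS(=O)(=O)[C:9](C)=[CH2:3]>>CS(=O)(=O)[N:7]1[N:8]=[N:4][CH2:3][C@:9]1(C)S(C)(=O)=O`. In the substituted carbon at terminal nitrogen path the ends swap: N7-C3 forms and N4-C9 forms, giving `C[C@@:9]1(S(C)(=O)=O)[CH2:3][N:7](S(C)(=O)=O)[N:8]=[N:4]1`. Either way, the carbon-carbon double bond drops to a single bond, and N7-N8 drops to a single bond as well.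

Which would you pick from the drawing alone? The forecaster reasoned, mistakenly, that the methylsulfonyl group on N7 would make N7 the electrophilic end of the chain; in an azide the electrophilic end is the terminal nitrogen, here N4. It thought that the electronic preferences of the two pairings would pull in opposite directions. It argued that a blurred electronic preference would leave the space around the atoms to decide. The forecaster pictured the group on N7 sitting beside both the methyl group and the second sulfonyl group at C9 in the substituted carbon at substituted nitrogen path. The small N4 should reach C9 more comfortably in the other path, with N7 meeting the bare C3. The forecaster expected that the substituted carbon at terminal nitrogen path would have the lower barrier, and it judged that a clear gap would separate the two.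

From this point on, unless something else is named, an energy here is an electronic energy at ωB97M-V/def2-TZVP on geometries from B3LYP-D3(BJ)/def2-SVP in the gas phase and a barrier is counted from the separated molecules. The blind forecast that the substituted carbon at terminal nitrogen path would have the lower barrier does not hold: the barrier in electronic energy above the separated molecules at ωB97M-V/def2-TZVP//B3LYP-D3(BJ)/def2-SVP in the gas phase on the substituted carbon at substituted nitrogen path, 17.1 kcal/mol, is lower than that on the substituted carbon at terminal nitrogen path, 18.2 kcal/mol. On the size of the gap, the blind forecast of 2.0 kcal/mol for the gap by which the substituted carbon at terminal nitrogen path would lie below the other, both barriers taken in electronic energy above the separated molecules at ωB97M-V/def2-TZVP//B3LYP-D3(BJ)/def2-SVP in the gas phase, came out 3.1 kcal/mol too large.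

Now walk each path to its saddle point. At both transition states the reacting atoms form a ring of five atoms. What do the new bonds look like there? The optimised structure has lengths of 2.13 Å for N7-C9 and 2.01 Å for N4-C3 at the transition state of the substituted carbon at substituted nitrogen path. How far has each bond come? For this question, the bond orders are of Wiberg's kind, in the IAO basis, at B3LYP-D3(BJ)/def2-SVP. N7-C9 stands at 33% of its change in bond order at the transition state of the substituted carbon at substituted nitrogen path, and N4-C3 stands at 45% of its change in bond order.

Turn to the rival saddle point, the one that joins N7 to C3. It has lengths of 2.10 Å for N7-C3 and 2.24 Å for N4-C9 at the transition state of the substituted carbon at terminal nitrogen path. Ask the same question of these two bonds. N7-C3 stands at 36% of its change in bond order, and N4-C9 stands at 31% of its change in bond order. Where do these saddle points lie along the reaction? The transition state is early in both paths.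

So what does the calculation say of the fork as a whole? The substituted carbon at substituted nitrogen path is favoured over the substituted carbon at terminal nitrogen path, of the paths computed. Between the two saddle points, the barrier in electronic energy above the separated molecules at ωB97M-V/def2-TZVP//B3LYP-D3(BJ)/def2-SVP in the gas phase of the substituted carbon at terminal nitrogen path lies 1.1 kcal/mol above that of the substituted carbon at substituted nitrogen path.

And the ring products? Computed for the two sides of each path, the reaction energy in electronic energy between the separate, relaxed molecules of the two sides at ωB97M-V/def2-TZVP//B3LYP-D3(BJ)/def2-SVP in the gas phase on the substituted carbon at terminal nitrogen path, -31.2 kcal/mol, is lower than that on the substituted carbon at substituted nitrogen path, -27.7 kcal/mol. One more look, at the method behind the geometries: the barrier in electronic energy above the separated molecules at B3LYP-D3(BJ)/def2-SVP in the gas phase on the substituted carbon at substituted nitrogen path, 6.1 kcal/mol, is lower than that on the substituted carbon at terminal nitrogen path, 9.0 kcal/mol.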